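Begin with the drawing: `CC(C)(C)[C@@H:1]([CH2:2][SiH2:3]C)[F:8]>>C[SiH2:3][F:8].CC(C)(C)[CH:1]=[CH2:2]`. C1 bears F8 and a tert-butyl group, and next to it C2 is a methylene carbon linked to Si3, which carries a methyl group and two hydrogens. The step drawn here, read from left to right, is a four-centre beta-elimination of a 2-substituted ethylsilane. Si3-F8 forms, Si3-C2 and C1-F8 break, and C2-C1 rises to a double bond.

How much should that cost? The forecaster thought a four-centre arrangement would cost energy. It reasoned that silicon would soften this cost by tolerating partial five-coordination. It also reasoned that the tert-butyl group and the carbon-silicon bond would both help the fluorine leave. The forecaster judged that the strong silicon-fluorine bond would outweigh the lost carbon-fluorine bond. It expected a step running somewhat downhill.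

A number means nothing until its terms are fixed. Energies are given in electronic energy at ωB97M-V/def2-TZVP//B3LYP-D3(BJ)/def2-SVP in the gas phase and a barrier is counted from the reactant at its lowest located minimum, unless something else is named. The climb comes out as a barrier of 31.7 kcal/mol at ωB97M-V/def2-TZVP//B3LYP-D3(BJ)/def2-SVP in the gas phase, in electronic energy, above the reactant at its lowest located minimum. The blind forecast of 35.0 kcal/mol for the barrier in electronic energy above the reactant at its lowest located minimum at ωB97M-V/def2-TZVP//B3LYP-D3(BJ)/def2-SVP in the gas phase turned out 3.3 kcal/mol too high.

Is that bare figure the one to quote? With zero-point energy the calculation places a barrier of 30.3 kcal/mol at ωB97M-V/def2-TZVP//B3LYP-D3(BJ)/def2-SVP in the gas phase, in electronic energy with zero-point energy, above the reactant at its lowest located minimum.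

The enthalpy of activation is the difference in heat content between the saddle point and the reactant, with vibrational and thermal terms included. It stands at a barrier of 30.1 kcal/mol at ωB97M-V/def2-TZVP//B3LYP-D3(BJ)/def2-SVP in the gas phase, in enthalpy, above the reactant at its lowest located minimum.

What does free energy add? The answer is a barrier of 30.8 kcal/mol at ωB97M-V/def2-TZVP//B3LYP-D3(BJ)/def2-SVP in the gas phase, in free energy (harmonic, 1 atm), above the reactant at its lowest located minimum.

Do the low modes and the standard state matter? Changing both yields a barrier of 30.8 kcal/mol at ωB97M-V/def2-TZVP//B3LYP-D3(BJ)/def2-SVP in the gas phase, in free energy (low modes after Grimme, 1 M), above the reactant at its lowest located minimum.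

How much hangs on the functional and basis set? One set of structures, the saddle point and the minima on both sides as optimised at B3LYP-D3(BJ)/def2-SVP, gives a barrier in electronic energy above the reactant at its lowest located minimum in the gas phase of 33.9 kcal/mol at B3LYP-D3(BJ)/def2-SVP, 32.3 kcal/mol at B3LYP-D3(BJ)/6-31G(d), 32.8 kcal/mol at PBE0-D3(BJ)/def2-TZVP, 34.2 kcal/mol at ωB97X-D/def2-TZVP and 31.7 kcal/mol at ωB97M-V/def2-TZVP.

One assumption remains: the isolated molecule. What does a surrounding continuum do? Going from the gas phase to a conductor-like polarizable continuum model of toluene at B3LYP-D3(BJ)/def2-SVP, in electronic energy, lowers the barrier, counted from the reactant at its lowest located minimum, by 1.2 kcal/mol. Going from the gas phase to a conductor-like polarizable continuum model of acetonitrile at B3LYP-D3(BJ)/def2-SVP, in electronic energy, lowers the barrier, counted from the reactant at its lowest located minimum, by 2.1 kcal/mol.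

Where does the step lead? The path has a reaction energy of -16.8 kcal/mol at ωB97M-V/def2-TZVP//B3LYP-D3(BJ)/def2-SVP in the gas phase, in electronic energy, between the minima at the two ends of the path. The separate molecules show a reaction energy of -13.8 kcal/mol at ωB97M-V/def2-TZVP//B3LYP-D3(BJ)/def2-SVP in the gas phase, in electronic energy, between the separate, relaxed molecules of the two sides. The blind forecast of -8.0 kcal/mol for the reaction energy in electronic energy between the separate, relaxed molecules of the two sides at ωB97M-V/def2-TZVP//B3LYP-D3(BJ)/def2-SVP in the gas phase turned out 5.8 kcal/mol too high.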